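In this case the forecaster could see the two structures, the bonds that change, the level of theory and the medium. Every number of the calculation stayed hidden from it.

As drawn, from left to right, this step is a [2+2] cycloaddition of two ketenes to a cyclobutane-1,3-dione.

Partner A is `CO[CH:1]=[C:8]=O`, which bears C1 and C8, and partner B is `C[C:9](F)=[C:6]=O`, which bears C6 and C9. Partner A carries a methoxy group and a hydrogen on its terminal carbon C1, and C8 is its central carbon, which holds the ketene oxygen. Partner B carries a methyl group and a fluorine on its terminal carbon C9, and C6 is its central carbon, which also holds an oxygen. C1-C6 forms between the terminal carbon of partner A and the central carbon of partner B. C8-C9 forms between the central carbon of partner A and the terminal carbon of partner B. C1-C8 drops to a single bond, and so does C9-C6. The product is drawn as a four-membered ring with two carbonyl groups across from each other.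

The forecaster pictured the terminal carbon of a ketene as its nucleophilic end and the central carbon as its electrophilic end. The forecaster thought that a crossed approach should be the favoured path. It expected the methoxy group to make C1 a good nucleophile. It expected the fluorine on C9 to leave C6 strongly electrophilic. The forecaster concluded that the two new bonds should form far from evenly. The forecaster expected C1-C6 to lead at the transition state, and it expected C8-C9 to lag far behind. The forecaster inferred an early transition state because the ring should still be open there. The forecaster reasoned that the push-pull pairing of these two ketenes should bring the barrier below what two plain ketenes would need.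

The calculation locates a saddle point with a single imaginary frequency of 281i cm-1. Its geometry is the natural place to begin, with the distance across each of the two new contacts. At the bond joining C1 to C6, the optimised structure has C1-C6 at 1.94 Å at the transition state; the forecast of 1.98 Å for C1-C6 was 0.04 Å too long, which counts as a hit. The other new bond in the same structure has C8-C9 at 2.87 Å. The forecast of 2.75 Å for C8-C9 was 0.12 Å too short, which counts as a hit. The ring of the product has C1-C6 at 1.56 Å at the product end of the path and C8-C9 at 1.56 Å.

How far has each bond come on the way to that ring? Here by bond order is meant the Wiberg bond order in the IAO basis, by charge the IAO charge, at B3LYP-D3(BJ)/def2-SVP. The saddle point has C1-C6 with a bond order of 0.43 at the transition state and C8-C9 with a bond order of 0.04. The two ketene double bonds of the drawing stand at C1-C8 with a bond order of 1.32 and C9-C6 with a bond order of 1.55. C1-C6 has covered 48% of the way to its product bond order, and C8-C9 has covered 4% of the way to its product bond order. On average the two forming bonds stand at 26% of their change in bond order. The blind forecast that the transition state would be early holds: the saddle point is early. Of the stretching of the two forming bonds in the imaginary mode, C1-C6 makes up 94%, and of the stretching of the two forming bonds in the imaginary mode, C8-C9 makes up 6%.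

The frontier orbitals belong to the two molecules taken apart, before they meet. Partner A has the HOMO of partner A at -6.2 eV at B3LYP-D3(BJ)/def2-SVP and the LUMO of partner A at -1.6 eV at B3LYP-D3(BJ)/def2-SVP. Partner B has the HOMO of partner B at -6.2 eV at B3LYP-D3(BJ)/def2-SVP and the LUMO of partner B at -1.9 eV at B3LYP-D3(BJ)/def2-SVP. The gap from the HOMO of partner A to the LUMO of partner B at B3LYP-D3(BJ)/def2-SVP, 4.2 eV, is smaller than the gap from the HOMO of partner B to the LUMO of partner A at B3LYP-D3(BJ)/def2-SVP, 4.6 eV. How much charge has passed between the partners once they reach the saddle point, and where does it sit? There partner A has given up 0.36 e of charge at the transition state, and partner B has taken up 0.36 e of charge at the transition state. Atom by atom, the reactant end of the path has a charge of -0.15 e on C1 at the reactant end of the path, and the saddle point has a charge of -0.06 e on C1 at the transition state. On the partner across the new bond, the reactant end has a charge of 0.37 e on C6 at the reactant end of the path, and the saddle point has a charge of 0.25 e on C6 at the transition state.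

The energy of the step is the remaining question. Energies are given in electronic energy at ωB97M-V/def2-TZVP//B3LYP-D3(BJ)/def2-SVP in the gas phase, unless something else is named, and a barrier is counted from the complex of the two partners. Bending each partner into its form at the saddle point has a cost, and the two bent partners attract each other. The electronic distortion energy of partner A at B3LYP-D3(BJ)/def2-SVP in the gas phase, 6.8 kcal/mol, is smaller than that of partner B, 16.6 kcal/mol. Set against these stands an electronic interaction energy of -22.9 kcal/mol between the two distorted partners at the transition state at B3LYP-D3(BJ)/def2-SVP in the gas phase. The step as a whole comes with a -38.7 kcal/mol reaction energy in electronic energy between the minima at the two ends of the path at ωB97M-V/def2-TZVP//B3LYP-D3(BJ)/def2-SVP in the gas phase. Several methods were applied to the same structures for the height of the saddle point. Keeping the structures of the saddle point and of the minima on both sides as B3LYP-D3(BJ)/def2-SVP gave them, the barrier in electronic energy above the complex of the two partners in the gas phase is 6.7 kcal/mol at B3LYP-D3(BJ)/def2-SVP, 7.4 kcal/mol at B3LYP/6-31G(d), 5.9 kcal/mol at B3LYP-D3(BJ)/6-31G(d), 4.6 kcal/mol at PBE0-D3(BJ)/def2-TZVP and 8.9 kcal/mol at ωB97M-V/def2-TZVP. The blind forecast of 18.0 kcal/mol for the barrier in electronic energy above the complex of the two partners at ωB97M-V/def2-TZVP//B3LYP-D3(BJ)/def2-SVP in the gas phase was 9.1 kcal/mol too high.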